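In the substrate `c12[C@@H](SC[C@H](N)C(=O)[O-])C(SC(F)(F)F)=C[C@@H]([N+](=O)[O-])c2sc(C(=O)N)[n+]1[O-:3]`, O3 carries a formal negative charge and sits on a ring nitrogen with a formal positive charge. That nitrogen belongs to a five-membered ring with one sulfur, fused to a six-membered carbocycle. One ring neighbour of the nitrogen bears the amide group; the other is a fusion carbon, next to the ring carbon that carries the sulfur side chain. In the allyl bromide `[CH2:9](C=C)[Br:4]`, C9 is a methylene carbon bearing Br4 and the vinyl group. The reaction as drawn is `C(=O)(c1sc2[C@@H](C=C([C@H](SC[C@H](N)C([O-])=O)c2[n+]1[O-:3])SC(F)(F)F)[N+](=O)[O-])N.[CH2:9](C=C)[Br:4]>>S(C1=C[C@H](c2c([C@H]1SC[C@@H](C(=O)[O-])N)[n+]([O:3][CH2:9]C=C)c(C(N)=O)s2)[N+]([O-])=O)C(F)(F)F.[Br-:4]`. Two bonds change in the same step: O3-C9 forms and C9-Br4 breaks. The step is a halide displacement at carbon by an anion.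

How high is the barrier to this step? Which kind of energy is meant when one number is quoted, and from which zero is it counted? For the numbers here, the measure is gas-phase electronic energy, from the separate molecules, unless noted. The energies and geometries stem from OrbMol v2 (a neural network potential). The saddle point of this step carries a 20.4 kcal/mol barrier, in electronic energy, above the separated molecules. The path began from a single initial conformer.

The next kind of energy on hand is free energy. In the treatment of low modes after Grimme, each vibration's entropy lies between that of a harmonic oscillator and that of a free rotor, the softer the vibration the closer to the rotor, while zero-point energy and enthalpy stay harmonic. On that footing the step carries a 34.7 kcal/mol barrier, in free energy (298 K and 1 atm, low modes after Grimme), above the separated molecules. Put as a shift, in free energy, the barrier counted from the isolated molecules stands 14.3 kcal/mol higher than in electronic energy.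

From where is the barrier counted? A second zero gives the same saddle point a 35.2 kcal/mol barrier, in electronic energy, above the complex of the two partners. The electronic barrier is 14.8 kcal/mol higher from the two partners' complex than from the separated molecules. Beside it stands a 36.0 kcal/mol barrier, in free energy, above the complex of both partners. The potential mimics ωB97M-V in def2-TZVPD.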